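I look at the reaction as drawn: `c1cc(ccc1NC(C)=O)[C@@H]([OH:9])CSc1nc(cc(O)n1)C.O=[C:1](C(C)C)[n+:3]1ccc(cc1)N1CCCC1.C([O-:8])(C(C)C)=O>>c1(C)nc(SC[C@H]([O:9][C:1](C(C)C)=O)c2ccc(cc2)NC(C)=O)nc(c1)O.CC(C([OH:8])=O)C.N1(c2cc[n:3]cc2)CCCC1`.

The forecaster thought that the hydroxyl oxygen O9 should attack the carbonyl carbon C1. It reasoned that the isobutyrate oxygen O8 should remove H9. It expected the pyridine to leave C1 in the same event. The forecaster was given the structures, the changing bonds, the method and the questions, but no number.

I check the drawing myself. The substrate carries O9 on a benzylic carbon, with H9 on O9. The isobutyryl pyrrolidinopyridinium has C1 as a carbonyl carbon bonded to the ring nitrogen N3, and N3 bears the positive charge. The isobutyrate bears its negative charge on O8. O9-C1 forms and H9-O8 forms. C1-N3 breaks and O9-H9 breaks. The change drawn is an acyl transfer from an acyl pyridinium ion to an alcohol, with a carboxylate taking the proton.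

Now the height of the barrier. The forecaster pictured a tight ion pair among the reactants. It expected that pair to be strongly stabilised. The forecaster reasoned that charge would stay unseparated on the climb, since the carboxylate should remain close. It judged the acyl pyridinium to be very electrophilic. The forecaster expected the pyrrolidino donor and the branched isopropyl group to temper that somewhat. From these points the forecaster inferred a figure for the barrier.

Next the two lengths. The forecaster thought C1-N3 long for an amide-type link in the reactant, since the pyridine should be a good leaving group. It expected further stretching at the transition state, with C1 pyramidalising. The forecaster reasoned that the carboxylate should be a strong base and that the developing oxonium-like O9 should be very acidic. It expected a short H9-O8 at the transition state, with the proton somewhat past the midpoint.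

I turn to the calculation. The source of both geometries and energies is a neural network potential named OrbMol v2. The potential imitates ωB97M-V with def2-TZVPD. A small network trained on like steps at the potential's target DFT level corrected the electronic energies. Counting starts at the minimum at the start of the path, with gas-phase electronic energy; in that minimum the molecules form one complex.

I take the energy first. This step has a 5.2 kcal/mol barrier. The blind guess of 12.0 kcal/mol for the barrier came out 6.8 kcal/mol too high. For the whole step I note a reaction energy of -19.7 kcal/mol, from the first minimum to the last, where the products stay together as one complex. The barrier counts from a single conformer and arrangement of the partners, and a lower one is not ruled out.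

Now the transition state. The Wiberg bond orders come from GFN2-xTB. I begin with the new carbon-oxygen bond. The saddle point has an O9-C1 length of 2.04 Å in the transition structure and a bond order of 0.27 for O9-C1. In the product I find an O9-C1 separation of 1.37 Å at the product end of the path.

The bond to the ring nitrogen comes next. The reactant has C1-N3 of length 1.47 Å at the path's start. The saddle point has a bond order of 0.83 for C1-N3 at the transition state and C1-N3 at 1.52 Å at the saddle point. The forecast of 1.72 Å for C1-N3 was 0.20 Å too long.

Then the proton. The reactant has an O9-H9 length of 1.00 Å at the reactant end. The saddle point has an O9-H9 length of 1.20 Å at the saddle point and a bond order of 0.40 for O9-H9. I move to the receiving oxygen. In the product I find H9-O8 at 0.98 Å at the path's product end. The saddle point has a bond order of 0.43 for H9-O8 in the transition state and H9-O8 at 1.21 Å in the transition structure. The forecast of 1.15 Å for H9-O8 lay 0.06 Å too short. Zero-point energy is missing from the electronic energies, and a hydrogen moves in this step. At the end of this path the pyridine has left the carbon; a shallow tetrahedral adduct on the way is not ruled out at the reference level.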